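`C[C:7]([CH3:8])=[CH:3][CH-:2][N+:1]#[C:10]c1cccc(F)c1>>C[C:7](=[CH2:8])/[CH:3]=[CH:2]\[N:1]=[CH:10]\c1cccc(F)c1`

`C[C:7]([CH3:8])=[CH:3][CH-:2][N+:1]#[C:10]C#N>>C[C:7](=[CH2:8])/[CH:3]=[CH:2]\[N:1]=[CH:10]\C#N`

The two reactions shown share their class: either one, taken from left to right as drawn, is a [1,6] shift of hydrogen from a methyl group, cis to the dipole on the far carbon of the vinyl group, to the nitrile carbon of a C-vinyl nitrile ylide, giving a 2-azatriene.

One group separates the two structures: the substituent on C10, a 3-fluorophenyl ring in the 3-fluorophenyl member and a cyano group in the cyano member. The left-hand side of each reaction is the nitrile ylide, with a formal positive charge on N1, a formal negative charge on C2, a carbon-nitrogen triple bond at C10, and H8 on the methyl carbon C8. The right-hand side of each is the azatriene, which bears no formal charge and has a carbon-nitrogen double bond at C10. In both members the right-hand side has a new bond, H8-C10, and the bond H8-C8 is lost. C8-C7 rises to a double bond, C3-C2 rises to a double bond, and C7-C3 drops to a single bond. The changed group is bonded directly to C10 on both sides, and C10 is thus an atom whose bonds change; on the right-hand side, C10 carries the group and the former H8. In the 3-fluorophenyl member the fluorine stands on the ring, meta to the bond to C10. C8 stands at the other end of the chain through N1, C2, C3 and C7.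

The four reaction energies are electronic energies, computed at B3LYP-D3(BJ)/def2-SVP; lower means further towards the negative; at 1.0 kcal/mol or less apart, two reaction energies are too close to call; structures are not part of the comparison: reactants and products are the gas-phase ones in both media; right-hand side less left-hand side, taken between the reactant and the product, each at its lowest located minimum: that is either member's reaction energy.

The 3-fluorophenyl member's reaction energy in the gas phase amounts to -25.1 kcal/mol, the cyano member's to -21.4 kcal/mol: a difference of 3.7 kcal/mol, and the 3-fluorophenyl member lies lower.

In a conductor-like polarizable continuum model of acetonitrile, -24.6 kcal/mol is computed as the reaction energy of the 3-fluorophenyl member, -21.1 kcal/mol as that of the cyano member; the two differ by 3.5 kcal/mol, with the 3-fluorophenyl member the lower.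

The cyano member's reaction energy less the 3-fluorophenyl member's equals the energy of an exchange on paper, in which the cyano member's reaction runs forwards and the 3-fluorophenyl member's backwards.

The 3-fluorophenyl member's reaction energy shifts by +0.5 kcal/mol between the gas phase and the conductor-like model of acetonitrile; the cyano member's shifts by +0.3 kcal/mol; the difference between the two changes by 0.2 kcal/mol, from +3.7 kcal/mol to +3.5 kcal/mol.

For 123 counted pairs from 113 reactions of the class, this change of medium shifts a reaction energy by 0.3 kcal/mol and the difference within a pair by 0.3 kcal/mol, median sizes; in eight pairs out of ten the difference changes by at most 0.7 kcal/mol; ranking is possible in the gas phase for 88 pairs: in the conductor-like model of acetonitrile the ranking comes out the same in 78, opposite in none, too close to call in 10; this pair is one of the pairs counted for the class.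

If a further pair from the class is to be judged, take the difference as it stands in the gas phase and use that value in the conductor-like model of acetonitrile: eight pairs out of ten stay within 0.7 kcal/mol; in 78 of the 88 ranked pairs the lower member stays the same; for a single reaction energy the median shift, 0.3 kcal/mol, is not above the 0.3 kcal/mol by which a difference changes; the counts compare one setting with the other and give no verdict on the continuum model.

This pair: a change of 0.2 kcal/mol in the difference, within the 0.7 kcal/mol that covers eight pairs in ten; the 3-fluorophenyl member stays the lower member, in the gas phase and in the conductor-like model of acetonitrile.

How often such an estimate holds was counted on some computed cases of the class; for further cases it may hold less often.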